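The reactant `O=[C:5]1C[CH:2]([OH:6])[CH2:9]1` is a four-membered carbon ring. C5 is its carbonyl carbon, and C2, which sits opposite C5 in the ring, carries the hydroxyl group with oxygen O6. C9 is the methylene carbon that joins C5 and C2 on one side; an unlabelled methylene group joins them on the other. The product `O=[C:5](C[CH:2]=[CH2:9])[OH:6]` is an open chain with a carboxylic acid group at C5 and a terminal alkene between C2 and C9. Setting the two drawings side by side gives the list of changes. O6-C5 forms. C5-C9 breaks, which opens the ring. O6-C2 breaks. C2-C9 rises to a double bond. The hydrogen on O6 is bonded to O6 in both drawings. The four reacting atoms O6, C5, C9 and C2 make up a ring of four at the saddle point.

What would one expect from the structures alone? The forecaster pictured the oxygen as a bridge between two carbons that the ring holds apart, and it reasoned that such an arrangement should be awkward to reach. The forecaster argued that the carbonyl carbon would accept the incoming oxygen readily. Even so, it reasoned that the cramped geometry and the breaking of two single bonds in one step should make the barrier large. The forecaster reasoned that addition to the carbonyl carbon would be the more advanced event at the transition state, so the bond from oxygen to its old carbon should be stretched yet still appreciably intact. It therefore expected the breaking carbon-oxygen bond to be somewhat longer than the forming one.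

The geometry of the saddle point speaks to this. The calculation gives lengths of 1.83 Å for O6-C5 and 2.26 Å for C5-C9 and 1.78 Å for O6-C2 at the transition state. For reference, it gives an O6-C2 distance of 1.41 Å in the reactant as the data set optimised it and a C5-C9 distance of 1.54 Å, and on the other side an O6-C5 distance of 1.37 Å in the product as the data set optimised it. For the forming bond, the blind forecast of 1.75 Å for O6-C5 at the transition state came out 0.08 Å too short, which counts as a hit. For the breaking carbon-oxygen bond, the forecast of 1.95 Å for O6-C2 came out 0.17 Å too long.

How far has each bond come? Here the bond orders are of Wiberg's kind, in the IAO basis and the charges are IAO charges, at B3LYP-D3(BJ)/def2-SVP on the data set's geometries. The calculation gives an O6-C5 bond order of 0.47 at the transition state and an O6-C2 bond order of 0.55. In terms of progress, O6-C5 has made 43% of its change in bond order, and O6-C2 has made 45% of its change in bond order. On the two carbon-oxygen bonds: the blind forecast that O6-C5 would be further along than O6-C2 at the transition state stays open: the calculation does not settle it. The ring bond is a separate matter, with a C5-C9 bond order of 0.36 at the transition state; C5-C9 has made 64% of its change in bond order. Set against the forming bond, C5-C9 is further along than O6-C5 at the transition state. The alkene bond shows a C2-C9 bond order of 1.31 at the transition state. Over the whole set, the three forming and breaking bonds have made 51% of their change in bond order on average, and this is a central transition state.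

Where does charge sit while the ring bond is stretched? The calculation gives C9 with a charge of -0.34 e in the reactant as the data set optimised it and C5 with a charge of 0.39 e. At the saddle point it gives C9 with a charge of -0.49 e at the transition state and C5 with a charge of 0.46 e. The saddle point has a single imaginary frequency of 652i cm-1.

The energies remain. Throughout, energies are given in electronic energy at B97-D3/def2-mSVP in the gas phase, unless something else is named, and a barrier is counted from the reactant as the data set optimised it. The energies at B97-D3/def2-mSVP are those of the data set of Grambow, Pattanaik and Green; the set checked that the motion of the imaginary mode fits the bonds that change and reports no path followed down from the saddle point; bond orders, charges and any energy named at B3LYP-D3(BJ)/def2-SVP are ours, on the data set's geometries. The calculation gives a barrier of 58.3 kcal/mol in electronic energy at B97-D3/def2-mSVP in the gas phase (above the reactant as the data set optimised it). On the height of the barrier, the blind forecast of 52.0 kcal/mol for the barrier in electronic energy at B97-D3/def2-mSVP in the gas phase (above the reactant as the data set optimised it) came out 6.3 kcal/mol too low. A second functional on the same geometries gives a barrier of 69.6 kcal/mol in electronic energy at B3LYP-D3(BJ)/def2-SVP//B97-D3/def2-mSVP in the gas phase (above the reactant as the data set optimised it). For the two sides, the calculation gives a reaction energy of -23.4 kcal/mol in electronic energy at B97-D3/def2-mSVP in the gas phase (between the two sides as the data set optimised them). The way back to the ring has a reverse barrier of 81.7 kcal/mol in electronic energy at B97-D3/def2-mSVP in the gas phase (above the product as the data set optimised it).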